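The bonds to be made and broken are read from the reaction `CO[C@@H:7]1[C:8](=O)[CH:6]=[C:9]1OC(F)(F)F>>CO/[CH:7]=[C:9](/OC(F)(F)F)[CH:6]=[C:8]=O`. The step drawn here, read from left to right, is an electrocyclic ring opening of a cyclobutenone to a vinylketene. C8-C7 breaks, and no bond forms between atoms that stand unbonded in the reactant. C8-C6 rises to a double bond, C9-C7 rises to a double bond, and C6-C9 drops to a single bond. The reactant has a four-membered ring of the carbons C7, C8, C6 and C9. C8 is the ring's carbonyl carbon, joined to C7 and C6. C7 is the drawn stereocentre and bears a hydrogen and a methoxy group. C6 bears a hydrogen, and C9 bears a trifluoromethoxy group through its oxygen. The product is an open chain that runs C7, C9, C6, C8 and ends in the oxygen on C8. In this chain C8 carries two double bonds, one to C6 and one to oxygen. As drawn, the methoxy group on C7 stands on the same side of the C9-C7 double bond as C6, opposite the trifluoromethoxy group. The level is B3LYP-D3(BJ)/def2-SVP throughout, and the kind of energy is electronic; barriers are heights above the reactant at its lowest located minimum; nothing was optimised in a solvent model: the gas-phase geometries are kept, and the energy in such a model is computed on them as they are. For this step a barrier of 29.6 kcal/mol in the gas phase stands beside one of 30.5 kcal/mol in a conductor-like polarizable continuum model of toluene: a change of +0.9 kcal/mol. With 919 steps of this class counted, the same change of medium shifts the barrier by +0.8 kcal/mol in the median, and by +0.3 kcal/mol to +1.1 kcal/mol in eight of ten; this step belongs to those counted and lies within that span. As for a further step of this class, add 0.8 kcal/mol to the value in the gas phase, and the result estimates that step's barrier in the conductor-like model of toluene; that estimate has a margin of 0.5 kcal/mol, the farthest that the span runs from its median; no error of a continuum model is in that margin, only the spread of the shift; the margin of this class is larger than half of its median shift (0.5 kcal/mol against 0.8 kcal/mol): in eight of ten counted steps the barrier shifts the same way, by +0.3 kcal/mol at one end and +1.1 kcal/mol at the other. For the step at hand, 29.6 kcal/mol plus 0.8 kcal/mol gives 30.4 kcal/mol; in the conductor-like model of toluene the calculation finds 30.5 kcal/mol; the gap, 0.1 kcal/mol, lies inside the margin; without the 0.8 kcal/mol of the rule the gap is 0.9 kcal/mol.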